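`C[C:2](=[O:3])/[CH:1]=[CH:7]\[O:8][C:6](=O)c1ccc(F)cc1>>C/[C:2]([O:3][C:6](=O)c1ccc(F)cc1)=[CH:1]/[CH:7]=[O:8]`

`C[C:2](=[O:3])/[CH:1]=[CH:7]\[O:8][CH:6]=O>>C/[C:2]([O:3][CH:6]=O)=[CH:1]/[CH:7]=[O:8]`

The two reactions shown share their class: either one, taken from left to right as drawn, is a 1,5-shift of an acyl group between the two oxygens of an enol ester of a 1,3-dicarbonyl compound.

The one change between the two reactions is the group on C6: a 4-fluorophenyl ring in the 4-fluorophenyl member, a hydrogen atom in the hydrogen member. On the left-hand side of each reaction stands a methyl ketone whose carbonyl consists of C2 and O3; its neighbour C1 carries a carbon-carbon double bond to C7, and C7 bears the ester oxygen O8, which holds the acyl carbon C6. On the right-hand side, C7 and O8 form an aldehyde carbonyl, and the ester oxygen is O3, on the carbon that bears the methyl group. The bond changes are identical in both members. O3-C6 is a new bond, and O8-C6 breaks. C2-C1 rises to a double bond, and so does C7-O8. O3-C2 drops to a single bond, and so does C1-C7. On both sides of both reactions, the changed group stands directly on C6, an atom whose bonds change. In the 4-fluorophenyl member, one ring carbon is bonded to C6, and the fluorine stands on the ring carbon opposite it, further off from the atoms whose bonds change.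

Two reaction energies within 1.0 kcal/mol of each other are too close to call; otherwise the more negative one is named as the lower; either member's reaction energy is a difference between the reactant and the product, each at its lowest located minimum: right-hand side less left-hand side; the four reaction energies are electronic energies, computed at B3LYP-D3(BJ)/def2-SVP; the structures of reactants and products were optimised once, in the gas phase, and both media use them. For the reaction energy in the gas phase the calculation returns 3.5 kcal/mol for the 4-fluorophenyl member and 2.7 kcal/mol for the hydrogen member: too close to call, the difference being 0.8 kcal/mol. In a conductor-like polarizable continuum model of acetonitrile the reaction energy of the 4-fluorophenyl member is 4.3 kcal/mol and that of the hydrogen member 2.6 kcal/mol: a difference of 1.7 kcal/mol, and the hydrogen member lies lower. On paper, the hydrogen member's reaction forwards and the 4-fluorophenyl member's backwards add up to an exchange, whose energy is the hydrogen member's reaction energy less the 4-fluorophenyl member's. From the gas phase to the conductor-like model of acetonitrile, +0.8 kcal/mol is the shift of the 4-fluorophenyl member's reaction energy and -0.1 kcal/mol that of the hydrogen member's; the difference between the two changes by 0.9 kcal/mol, from -0.8 kcal/mol to -1.7 kcal/mol. From 222 reactions of this class 292 pairs were formed and counted: the median sizes are 0.2 kcal/mol for the shift of a reaction energy and 0.3 kcal/mol for the change of a difference; in eight pairs out of ten the change stays at 0.9 kcal/mol or less; a lower member is named in the gas phase in 76 pairs; in the conductor-like model of acetonitrile that member stays lower in 55, gives way in none, and the call is too close in 21; this pair is one of the pairs counted for the class. For one more pair from the class, carry the difference in the gas phase over unchanged; eight times out of ten the difference in the conductor-like model of acetonitrile lies within 0.9 kcal/mol of that; the lower member stays the lower in 55 of 76 pairs that can be ranked; for a single reaction energy the median shift, 0.2 kcal/mol, is not above the 0.3 kcal/mol by which a difference changes; the 0.9 kcal/mol reflects how the differences scatter, not how accurate the continuum model is. Carried over unchanged, this pair's difference would be off by 0.9 kcal/mol, within the 0.9 kcal/mol allowed; in the gas phase no lower member can be named, while in the conductor-like model of acetonitrile the hydrogen member lies lower.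

How often such an estimate holds was counted on some computed cases of the class; for further cases it may hold less often.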